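`O=C(c1cccc[c:2]1[N+:3]#[C-:5])C(F)(F)F`

C2-C5 has to form and C2-N3 has to break in `O=C(c1cccc[c:2]1[N+:3]#[C-:5])C(F)(F)F>>O=C(c1cccc[c:2]1[C:5]#[N:3])C(F)(F)F`. On the left, C2 is a ring carbon bonded to N3, and C5 is a terminal carbon bonded only to N3, with a formal plus on N3 and a formal minus on C5. On the right, C5 is bonded to both C2 and N3, N3 is the terminal atom, and neither carries a formal charge. N3 and C5 stay joined on both sides. The ring carbon next to C2 carries the carbonyl group with its trifluoromethyl group, and nothing in that group or in the six-membered ring appears among the bonds that change. The step drawn here, read from left to right, is a rearrangement of an isocyanide to a nitrile.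

The saddle point and the minima on both sides were optimised at B3LYP-D3(BJ)/def2-SVP, and every other level here is a single point on those geometries. How high is the barrier for moving C5 onto C2? What does the reaction energy come to? And how far do both numbers differ from one level to the next?

Barriers are counted from the reactant at its lowest located minimum; unless something else is named they are given in electronic energy, in the gas phase, at B3LYP-D3(BJ)/def2-SVP. Start with the level that found the geometry. The calculation gives a barrier of 42.4 kcal/mol in electronic energy above the reactant at its lowest located minimum at B3LYP-D3(BJ)/def2-SVP in the gas phase. For the two sides, the computed value is a reaction energy of -19.6 kcal/mol in electronic energy between the separate, relaxed molecules of the two sides at B3LYP-D3(BJ)/def2-SVP in the gas phase. That barrier is the reference for every shift below.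

Next is PBE0-D3(BJ)/def2-SVP, which keeps the basis set and changes the functional. The saddle point comes out with a barrier of 41.1 kcal/mol in electronic energy above the reactant at its lowest located minimum at PBE0-D3(BJ)/def2-SVP//B3LYP-D3(BJ)/def2-SVP in the gas phase. The step as drawn carries a reaction energy of -20.1 kcal/mol in electronic energy between the separate, relaxed molecules of the two sides at PBE0-D3(BJ)/def2-SVP//B3LYP-D3(BJ)/def2-SVP in the gas phase. Going from B3LYP-D3(BJ)/def2-SVP to PBE0-D3(BJ)/def2-SVP//B3LYP-D3(BJ)/def2-SVP, in electronic energy in the gas phase, lowers the barrier, counted from the reactant at its lowest located minimum, by 1.4 kcal/mol.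

Now to a different basis set, with B3LYP/6-31G(d). In the calculation the step needs a barrier of 39.0 kcal/mol in electronic energy above the reactant at its lowest located minimum at B3LYP/6-31G(d)//B3LYP-D3(BJ)/def2-SVP in the gas phase. Alongside stands a reaction energy of -21.8 kcal/mol in electronic energy between the separate, relaxed molecules of the two sides at B3LYP/6-31G(d)//B3LYP-D3(BJ)/def2-SVP in the gas phase. Going from B3LYP-D3(BJ)/def2-SVP to B3LYP/6-31G(d)//B3LYP-D3(BJ)/def2-SVP, in electronic energy in the gas phase, lowers the barrier, counted from the reactant at its lowest located minimum, by 3.4 kcal/mol.

The basis set stays for the next level, and the functional changes. This single point puts the step at a barrier of 38.0 kcal/mol in electronic energy above the reactant at its lowest located minimum at M06-2X/6-31G(d)//B3LYP-D3(BJ)/def2-SVP in the gas phase. The companion figure is a reaction energy of -19.8 kcal/mol in electronic energy between the separate, relaxed molecules of the two sides at M06-2X/6-31G(d)//B3LYP-D3(BJ)/def2-SVP in the gas phase. Going from B3LYP-D3(BJ)/def2-SVP to M06-2X/6-31G(d)//B3LYP-D3(BJ)/def2-SVP, in electronic energy in the gas phase, lowers the barrier, counted from the reactant at its lowest located minimum, by 4.5 kcal/mol.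

Two levels remain, each with a basis set of its own. Take the first of them. The step there has a barrier of 38.6 kcal/mol in electronic energy above the reactant at its lowest located minimum at ωB97X-D/6-311+G(d,p)//B3LYP-D3(BJ)/def2-SVP in the gas phase. Next to it stands a reaction energy of -21.0 kcal/mol in electronic energy between the separate, relaxed molecules of the two sides at ωB97X-D/6-311+G(d,p)//B3LYP-D3(BJ)/def2-SVP in the gas phase. Going from B3LYP-D3(BJ)/def2-SVP to ωB97X-D/6-311+G(d,p)//B3LYP-D3(BJ)/def2-SVP, in electronic energy in the gas phase, lowers the barrier, counted from the reactant at its lowest located minimum, by 3.9 kcal/mol.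

The round closes with the other one. Its single point yields a barrier of 37.2 kcal/mol in electronic energy above the reactant at its lowest located minimum at ωB97M-V/def2-TZVP//B3LYP-D3(BJ)/def2-SVP in the gas phase. Computed beside it is a reaction energy of -19.9 kcal/mol in electronic energy between the separate, relaxed molecules of the two sides at ωB97M-V/def2-TZVP//B3LYP-D3(BJ)/def2-SVP in the gas phase. Going from B3LYP-D3(BJ)/def2-SVP to ωB97M-V/def2-TZVP//B3LYP-D3(BJ)/def2-SVP, in electronic energy in the gas phase, lowers the barrier, counted from the reactant at its lowest located minimum, by 5.2 kcal/mol.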